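`CC[S:8]([CH2:4][CH3:3])=[N:1]C(=O)c1cccc(C#N)c1`

Which groups sit on the reacting atoms? Sulfur S8 carries two ethyl groups and a double bond to nitrogen N1, and N1 carries a carbonyl group whose carbon is bonded to a benzene ring, with a cyano group meta to that carbonyl. One of the two ethyl groups has named atoms: C4 is the methylene carbon on S8, and C3 is the methyl carbon bonded to C4, with H3 as one of its three hydrogens.

What does the step look like as drawn? The reaction is `CC[S:8]([CH2:4][CH3:3])=[N:1]C(=O)c1cccc(C#N)c1>>[CH2:3]=[CH2:4].CC[S:8][NH:1]C(=O)c1cccc(C#N)c1`.

The step drawn here, read from left to right, is a syn elimination of a sulfilimine over five centres, the nitrogen taking the beta hydrogen, giving an alkene and a sulfenamide.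

Which molecules stand on each side? The left side holds one molecule, the sulfilimine `CC[S:8]([CH2:4][CH3:3])=[N:1]C(=O)c1cccc(C#N)c1`. The right side holds two: ethene `[CH2:3]=[CH2:4]`, made of C3 and C4, and the sulfenamide `CCSNC(=O)c1cccc(C#N)c1`, which keeps the benzene ring with its cyano group.

Which bonds are new and which are gone? H3-N1 is the new bond on the product side. H3-C3 and C4-S8 are gone, and H3 passes from C3 to N1. C3-C4, drawn single in the reactant, rises to a double bond in ethene. The bond between sulfur and nitrogen is drawn double on the left and single on the right.

What surrounds the reacting atoms at each end? In the reactant, N1 bears no hydrogen; its neighbours are S8 and the carbonyl carbon. In the sulfenamide, N1 has three neighbours: the former H3, S8 and the carbonyl carbon, while S8 has two: N1 and the ethyl group. C3 and C4 end as the two methylene ends of ethene, each with two hydrogens.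

Electronic energies in the gas phase are used throughout; reaction energies are differences between the separate, relaxed molecules of the two sides; the geometries come from B3LYP-D3(BJ)/def2-SVP and stay the same at both levels.

For this step the calculation gives a reaction energy of 4.3 kcal/mol at B3LYP-D3(BJ)/def2-SVP and of 7.2 kcal/mol at B3LYP-D3(BJ)/def2-TZVP, a shift of +2.9 kcal/mol.

Over 95 counted steps of this class, the median shift is +3.6 kcal/mol, with eight of ten between +2.5 kcal/mol and +4.8 kcal/mol; this step, one of those counted, lies inside that span.

As to a further step of the class, the class's rule gives that step's reaction energy at B3LYP-D3(BJ)/def2-TZVP as the one at B3LYP-D3(BJ)/def2-SVP plus 3.6 kcal/mol; 1.2 kcal/mol is the margin, that span's farthest reach from its median; such a margin covers the move from one level to the other and says nothing of the error left at the second.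

This step by the rule: 4.3 kcal/mol plus 3.6 kcal/mol comes to 7.9 kcal/mol; the calculation at B3LYP-D3(BJ)/def2-TZVP has 7.2 kcal/mol, a gap of 0.7 kcal/mol, inside the margin; without the median shift the two values lie 2.9 kcal/mol apart.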